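Question: what changes between the named atoms of this step, and how high is its barrier?

Answer: the reaction as drawn is `C[Si](C)(C)C[CH2:5][C:9]Cl>>C[Si](C)(C)C/[CH:5]=[CH:9]\Cl`, with a chlorine atom on C9 and a trimethylsilylmethyl group on C5. As drawn, from left to right, this step is a 1,2-shift of hydrogen in a singlet carbene.

The reactant `C[Si](C)(C)C[CH2:5][C:9]Cl` is a chain of three carbons with a trimethylsilyl group at one end and a chlorine atom at the other. Silicon bears three methyl groups and an unlabelled methylene carbon, and that methylene carbon is bonded to C5. C5 is itself a methylene carbon: it bears H5, a second hydrogen that carries no label, the chain towards silicon, and C9. C9 is the carbene carbon, bonded to C5 and to chlorine and bearing no hydrogen. Silicon stands one carbon away from C5 and two carbons away from C9. The three reacting atoms are C5, C9 and H5, and the chlorine atom, the unnamed hydrogen and the silicon chain stay where they are.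

H5 passes from C5 to its neighbour C9. The H5-C5 bond breaks, the H5-C9 bond forms in the same step, and C5-C9 rises to a double bond. The product `C[Si](C)(C)C/[CH:5]=[CH:9]\Cl` has that new double bond and a new hydrogen on C9: C9 now bears chlorine and the former H5, and C5 bears one hydrogen and the trimethylsilylmethyl group. The double bond is drawn with chlorine and the trimethylsilylmethyl group on the same side.

Barriers from the reactant at its lowest located minimum, in electronic energy, in the gas phase, on geometries optimised at B3LYP-D3(BJ)/def2-SVP. At B3LYP-D3(BJ)/def2-SVP this step's barrier is 4.8 kcal/mol, at B3LYP-D3(BJ)/def2-TZVP 5.1 kcal/mol: a move by +0.3 kcal/mol. That move has a median of +1.0 kcal/mol in its class (117 steps computed alike) and runs from +0.3 kcal/mol to +1.8 kcal/mol in eight of ten: this step lies at the lower edge of that span. Add the class's median to a barrier at B3LYP-D3(BJ)/def2-SVP: in eight of ten or more of these steps the sum lay within 0.8 kcal/mol of the barrier at B3LYP-D3(BJ)/def2-TZVP; on a next step of the class allow for as much. On this step itself 4.8 kcal/mol with the median added gives 5.8 kcal/mol, 0.7 kcal/mol from the 5.1 kcal/mol at B3LYP-D3(BJ)/def2-TZVP: within that allowance; taken as it is, the barrier at B3LYP-D3(BJ)/def2-SVP misses that at B3LYP-D3(BJ)/def2-TZVP by 0.3 kcal/mol; this step is itself among the 117 steps counted.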